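`[CH:5]#[N+:9][NH-:7].COC(=O)[CH:6]=[CH2:1]`

The ring in which the bonds change has five atoms, C5, N9, N7, C1 and C6, and they stand labelled in the reaction as drawn: `[CH:5]#[N+:9][NH-:7].COC(=O)[CH:6]=[CH2:1]>>COC(=O)[C@H:6]1[CH:5]=[N:9][NH:7][CH2:1]1`.

As drawn, from left to right, this step is a 1,3-dipolar cycloaddition of a nitrile imine to an alkene.

What are the two molecules on the left? `[CH:5]#[N+:9][NH-:7]` is the nitrile imine, a chain of three heavy atoms. C5 carries one hydrogen and a triple bond to N9, which bears a formal positive charge; N7 carries one hydrogen and a formal negative charge. `[CH2:1]=[CH:6]C(=O)OC` is methyl acrylate, the alkene of the step, with C6-C1 as its double bond. C1 is its methylene end, and the ester group stands on C6.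

What stands on the right? `COC(=O)[C@H:6]1[CH:5]=[N:9][NH:7][CH2:1]1` is a single molecule, a ring of three carbons and two nitrogens with no formal charge on any atom. C6 is a stereocentre in it.

Which bonds are new? Two bonds form: C5-C6 joins one end of the chain to the carbon with the ester group, and N7-C1 joins the other end to the methylene carbon.

Which bonds lose order? C5-N9 is a triple bond on the left and a double bond on the right, and C6-C1 drops to a single bond.

The class is one in which two molecules become one; both reaction energies are taken between the separate, relaxed molecules of the two sides, the reactant side's energy being taken off the product side's; geometries, harmonic frequencies and energies are all computed at B3LYP-D3(BJ)/def2-SVP in the gas phase; free energies are for ideal gases at 298.15 K, each species at 1 atm.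

The electronic reaction energy of this step, -61.4 kcal/mol, becomes -43.2 kcal/mol in free energy: the correction amounts to +18.2 kcal/mol.

+13.6 kcal/mol is the entropy term by itself: two freely moving molecules have become one, which trades translation and rotation for vibration; the remaining +4.6 kcal/mol of the correction comes from zero-point energy and thermal enthalpy.

Whatever the class, over 22,021 computed steps in which two molecules become one, the largest with 28 non-hydrogen atoms, around a median of +18.1 kcal/mol, four in five of the corrections lie from +16.1 kcal/mol to +19.7 kcal/mol; so a step of no known class is estimated by its electronic reaction energy plus 18.1 kcal/mol, with 2.0 kcal/mol as the margin. The margin is too narrow for some kinds of joining, though, whose correction is only about 15 kcal/mol.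

Among 324 counted steps of this class the median correction is +19.0 kcal/mol; +18.1 kcal/mol to +20.4 kcal/mol holds four in five; this step's own correction lies inside that range.

On a further step of the class the estimate of the reaction energy in free energy is its electronic reaction energy plus 19.0 kcal/mol, give or take 1.4 kcal/mol, as far as that range reaches from the median; the margins told here describe the correction's spread, not the reaction energy's accuracy.

Here the rule by the count of molecules yields -43.3 kcal/mol and the calculation -43.2 kcal/mol: a gap of 0.1 kcal/mol, inside that rule's margin of 2.0 kcal/mol.

The class's rule, worked likewise: -61.4 kcal/mol plus 19.0 kcal/mol gives -42.4 kcal/mol, 0.8 kcal/mol from the computed -43.2 kcal/mol, inside the class's margin of 1.4 kcal/mol; of the two the rule by the count of molecules lands nearer.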